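The problem as it is set: for the step `C=[C:8]=[CH:9]/[N:2]=[C:6](/C)[OH:3]>>C=[C:8]1[N:2]([C:6](C)=[O:3])[CH2:9]1`, how high is the barrier, and what is the reaction energy? The convention for the answer is this: barriers are counted from the reactant as the data set optimised it on its own; unless something else is named they are given in electronic energy, in the gas phase, at B3LYP-D3/TZVP. The RGD1 data set reports no path followed from this saddle point at a DFT level; it assigned the saddle point to this reaction with a trained classifier; the energies, at B3LYP-D3/TZVP, are the set's own, and the bond orders and charges are ours, at B3LYP-D3(BJ)/def2-SVP on the set's geometries.

What has to be known before any energy can be estimated? To begin with, which bonds change. In the reactant `C=[C:8]=[CH:9]/[N:2]=[C:6](/C)[OH:3]`, H3 is bonded to O3, O3 to C6, C6 is doubly bonded to N2, and N2 carries C9, the end carbon of an allene whose middle carbon is C8. In the product `C=[C:8]1[CH2:9][N:2]1[C:6](C)=[O:3]`, the former H3 is bonded to C9, N2 is bonded to C8, and N2, C8 and C9 make a three-membered ring. So O3-H3 breaks, C9-H3 forms and N2-C8 forms. In the drawn structures C6-O3 rises to a double bond, while C6-N2 drops to a single bond, and so does C9-C8. The second methylene end of the allene remains doubly bonded to C8 on both sides. The reacting atoms H3, O3, C6, N2, C8 and C9 form a ring of six at the saddle point.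

How high should one place the barrier from the structures alone? The forecaster reasoned that closing a small ring with an exocyclic double bond would be costly. It thought that handing a proton to a carbon of low basicity should add to the cost. The forecaster argued that the change from iminol to amide would pull the reaction toward the product, and it concluded that the barrier should be large but softened by that pull.

What does the calculation give? The climb comes out as a barrier of 49.8 kcal/mol in electronic energy at B3LYP-D3/TZVP in the gas phase (above the reactant as the data set optimised it on its own). On the height: the blind forecast of 37.0 kcal/mol for the barrier in electronic energy at B3LYP-D3/TZVP in the gas phase (above the reactant as the data set optimised it on its own) came out 12.8 kcal/mol too low.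

How strong is the pull toward the product? The calculation gives a reaction energy of 0.0 kcal/mol in electronic energy at B3LYP-D3/TZVP in the gas phase (between the molecules of the two sides, each as the data set optimised it on its own). For the way back it gives a 49.9 kcal/mol reverse barrier in electronic energy at B3LYP-D3/TZVP in the gas phase (above the product as the data set optimised it on its own).

What does the saddle point look like? The forecaster expected the proton transfer to be fairly advanced there. It reasoned that N2 could bond to C8 only once the departing proton had drawn electron density out of the double bond between C6 and N2, a mistaken premise, since the proton leaves its electrons behind on O3, which pushes density toward N2. The forecaster pictured a stretched O3-H3 distance, and it expected N2-C8 to remain long because the small ring should close late.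

The geometry of the calculation has C9-H3 at 1.16 Å and N2-C8 at 2.27 Å and O3-H3 at 1.72 Å at the transition state. On the breaking bond to hydrogen: the forecast of 1.25 Å for O3-H3 came out 0.47 Å too short. On the ring-closing distance: the forecast of 2.05 Å for N2-C8 came out 0.22 Å too short.

Distances alone do not say how far each bond has changed, and a second gauge is needed: the charges are IAO charges and the bond orders are of Wiberg's kind, in the IAO basis, at B3LYP-D3(BJ)/def2-SVP on the data set's geometries. On the transfer of H3: O3-H3 has made 83% of its change in bond order at the transition state, and C9-H3 has made 76% of its change in bond order. On the ring closure: N2-C8 has made 19% of its change in bond order. Set side by side, the bond order of C9-H3 at the transition state, 0.71, is larger than that of N2-C8, 0.26. The uneven shares appear as a synchronicity of 0.66 at the transition state.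

What of the skeleton that links O3 to C9? The calculation shows a C6-O3 bond order of 1.50 at the transition state, a C6-N2 bond order of 1.40 and a C9-C8 bond order of 1.29.

Where does the charge sit on the two atoms that are to close the ring? There is -0.43 e on N2 and 0.23 e on C8.

Answer: a barrier of 49.8 kcal/mol in electronic energy at B3LYP-D3/TZVP in the gas phase (above the reactant as the data set optimised it on its own); a reaction energy of 0.0 kcal/mol in electronic energy at B3LYP-D3/TZVP in the gas phase (between the molecules of the two sides, each as the data set optimised it on its own).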